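`Nc1nc(-c2ccc(Cl)cc2)[n:8][c:9](-[c:2]2[c:4]([Cl:3])cc(Cl)c[cH:7]2)[c:6]1[CH2:1]N`

The part that moves is the bond C9-C2, the link between a pyrimidine ring and a benzene ring. Here is the whole molecule, with the labels these notes need: `Nc1nc(-c2ccc(Cl)cc2)[n:8][c:9](-[c:2]2[c:4]([Cl:3])cc(Cl)c[cH:7]2)[c:6]1[CH2:1]N`.

The motion is a turn about the single bond between two aromatic rings, through the point where they lie in one plane.

Every atom keeps its bonding partners throughout, and one drawing serves for both ends of the motion. Picture C9-C2 as an axle with the pyrimidine at one end and the benzene ring at the other. Each ring has a pair of atoms flanking the axle, and each of those atoms has to go past a partner on the other ring.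

Now a look at what hangs where. Going round the pyrimidine from N8, the next carbon holds a chlorophenyl group, then comes a ring nitrogen, then a carbon with an amino group, which is bonded to C6. The benzene ring hanging from C2 carries a chlorine on the carbon opposite C2. Both the chlorophenyl group and the amino group on the pyrimidine sit away from the axle, and I leave them aside.

Next to the axis, C4 bears a chlorine, C7 bears a hydrogen, C6 bears a methylene carbon and N8 is bare. The methylene carbon ends in an amino group and carries H1, while H7 sits on C7 and Cl3 on C4.

The drawing leaves the shape open, and I have a few things to ask. How far from the plane do the rings start and end? Which atoms pass each other, and which pairs get closest on the way through? Does the link C9-C2 stretch at the crossing? How high is the barrier, and where does the final form sit against the start?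

Shape first. The twist about C9-C2 is about 65° in the form it leaves, 12° at the transition state and about 75° in the form it reaches. At the transition state C6 faces C7 and N8 faces C4. The torsion C6-C9-C2-C4 measures 165° at the transition state. H1···H7 at 1.74 Å is the closest contact on its side at the transition state. Turning to the opposite edge, where N8 meets C4: the nearest approach on that side is N8···Cl3 at 2.78 Å. In the form it leaves C9-C2 is 1.49 Å, at the transition state 1.51 Å, in the form it reaches 1.49 Å. The angle C9-C2-C4 reads 123° at the transition state, against 123° in the form it leaves and 122° in the form it reaches.

On to the energies.

Gas phase and electronic energy hold throughout, and the start of the turn is the zero; a free energy is named as such.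

No DFT was run here: OrbMol v2 is a neural network potential fitted to ωB97M-V/def2-TZVPD data; only one starting conformer was followed.

The turn faces a 21.4 kcal/mol barrier in electronic energy. Counted from the start, the final form is 1.6 kcal/mol higher in electronic energy. That leaves 19.8 kcal/mol in electronic energy for the reverse step. The thermal corrections give a barrier of 22.4 kcal/mol in free energy (298 K, Grimme's low modes). The free energy of the step comes to 1.1 kcal/mol.

The other way through the plane, with C6 facing C4, was not computed.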